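In the step `CC[C:8]1(C)[N:6]=[C:1]1C>>CC[C:8](C)=[N+:6]=[C-:1]C`, which bond gives way, and how high is the climb?

Let us begin with what sits on each atom as drawn. C8 is a ring carbon with an ethyl group and a methyl group on it, and it holds no hydrogen. C1 is the other ring carbon, and its one substituent is a methyl group. N6 stands between them, with a single bond to C8 and a double bond to C1, and it carries no substituent. Those three atoms make up a three-membered ring.

Now read across the arrow. Exactly one bond breaks, C8-C1, and no bond forms. C8-N6 rises to a double bond. On the right, N6 has a double bond to each carbon and a formal positive charge, while C1 has a formal negative charge. The ethyl and methyl groups stay where they were, so reactant and product are isomers.

Before any number, here is what one would expect from the structures alone. The forecaster reasoned that turning a carbon-carbon single bond into separated charges should cost a great deal of energy. It argued that the alkyl groups on C8 should give the positive end only mild support. The forecaster expected the methyl group on C1 to offer the negative end essentially no help. It reasoned that no group in the molecule could spread that negative charge. The forecaster concluded that the product should lie well above the reactant. The forecaster inferred that the transition state should closely resemble the product, with the ring bond stretched almost to its full extent before the crest. The forecaster pictured the bond breaking and the opening of the angle at N6 as one continuous motion. It concluded that the transition state would be late and that the path would run in one stage. It guessed a value for the barrier as well.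

Now for the calculation, and two conventions you will need. What follows is electronic energy at B3LYP-D3(BJ)/def2-SVP in the gas phase wherever nothing else is named, with each barrier counted from the minimum at the reactant end of the path. By bond order is meant the Wiberg bond order in the IAO basis, by charge the IAO charge.

Follow the reaction along its path, and keep your eye on C8-C1, the ring bond that breaks. Take a point near the start of the stretch and look at that bond there. 5% into the stretch of the path in which the bonds change, the electronic energy at B3LYP-D3(BJ)/def2-SVP in the gas phase stands at 18.7 kcal/mol above the minimum at the reactant end of the path; C8-C1 is 1.57 Å long (bond order 0.92).

The next thing to look for is the crest. Where on the path does it sit? The transition state comes at 78% of the stretch of the path in which the bonds change. And what does the ring bond look like at that spot? 78% into the stretch of the path in which the bonds change, the electronic energy at B3LYP-D3(BJ)/def2-SVP in the gas phase stands at 50.2 kcal/mol above the minimum at the reactant end of the path; C8-C1 is 1.99 Å long (bond order 0.44).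

The point at 78% of that stretch is not the path's end: its energy stands 43.1 kcal/mol above the minimum at the product end of the path. The calculation gives a 7.1 kcal/mol reaction energy in electronic energy between the minima at the two ends of the path at B3LYP-D3(BJ)/def2-SVP in the gas phase.

And how high is the crest? The path shows a barrier in electronic energy above the minimum at the reactant end of the path at B3LYP-D3(BJ)/def2-SVP in the gas phase that comes to 50.2 kcal/mol. Beside it stands a barrier in electronic energy above the minimum at the reactant end of the path at ωB97M-V/def2-TZVP//B3LYP-D3(BJ)/def2-SVP in the gas phase that comes to 50.5 kcal/mol. The blind forecast of 42.0 kcal/mol for the barrier in electronic energy above the minimum at the reactant end of the path at B3LYP-D3(BJ)/def2-SVP in the gas phase came out 8.2 kcal/mol too low.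

Where does the ring bond reach the middle of its change? C8-C1 reaches half of its change at 58% of the stretch of the path in which the bonds change. As for the place of the crest, the blind forecast that the transition state would be late holds: judged by how far the bond changes have come, the transition state is late.

That leaves the shape of the path. The forecast that the path would run in one stage holds: along the path the bonds change in one stage. This step's reaction energy is better taken from ωB97M-V/def2-TZVP, which on the same geometries gives +15.0 kcal/mol.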